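The forecaster could see two drawn molecules, the products, and the bonds that change. It could see no energy, no length and no bond order. As drawn, partner A is `C[N:1]([CH3:2])[NH2:10]`, which bears N1, C2, H2 and N10, and partner B is `[CH2:8]=[C:7]=[O:3]`, which bears O3, C7 and C8. The whole step is `C[N:1]([NH2:10])[CH3:2].[O:3]=[C:7]=[CH2:8]>>C[N:1]=[CH2:2].[CH3:8][C:7](=[O:3])[NH2:10]`.

What must happen can be read off the structures. C7-N10 forms and C8-H2 forms. C2-H2 breaks and N1-N10 breaks. The products are the imine `C=NC` and the amide `[CH3:8][C:7]([NH2:10])=[O:3]`. Six of the named atoms lie in a ring at the saddle point, and O3 stands outside it.

How high would the barrier be? The forecaster reasoned that the central ketene carbon should take up a nitrogen lone pair readily. It reasoned that the nitrogen-nitrogen link should be weak, and that the lone pair on N1 could push toward C2 as that link stretches. Both points were expected to ease the climb. Against them, the forecaster thought that breaking a methyl carbon-hydrogen bond and carrying the hydrogen across to a carbon end would be costly.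

What would the geometry look like? The forecaster expected nitrogen attack on the ketene to run in front, so C7-N10 should already be fairly short at the saddle point. The hydrogen was expected to be roughly midway in its transfer, with C2-H2 stretched accordingly. Weighing the advanced carbon-nitrogen bond against such a hydrogen, the forecaster concluded that the transition state would be central.

Now the calculation, beginning with the new carbon-nitrogen bond. The optimised saddle point has a C7-N10 distance of 1.46 Å at the transition state, against a C7-N10 distance of 1.36 Å at the product end of the path. On this length, the blind forecast of 1.60 Å for C7-N10 at the transition state came out 0.14 Å too long, which counts as a hit.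

Next comes the hydrogen that has to move. The computed path starts with a C2-H2 distance of 1.12 Å at the reactant end of the path, and the saddle point shows a C2-H2 distance of 1.16 Å at the transition state. The forecast of 1.35 Å for C2-H2 came out 0.19 Å too long. On the other side of the same hydrogen stands a C8-H2 distance of 1.93 Å. The nitrogen-nitrogen link goes from an N1-N10 distance of 1.41 Å at the reactant end of the path to an N1-N10 distance of 1.92 Å at the transition state.

How far has each bond come? A convention is needed here: charges are IAO charges and bond orders are Wiberg bond orders in the IAO basis, at B3LYP-D3(BJ)/def2-SVP. By that count, C7-N10 has made 74% of its change in bond order at the transition state, and N1-N10 has made 51% of its change in bond order. For the two bonds to the hydrogen, C2-H2 has made 17% of its change in bond order, and C8-H2 has made 15% of its change in bond order. As for the sequence, along the path N1-N10 lags behind C7-N10, and along the path C2-H2 and C8-H2 change together. On average the four forming and breaking bonds stand at 39% of their change in bond order at the transition state. Concerning the place of the saddle point on the path, the blind forecast that the transition state would be central does not hold: the transition state is early.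

What does it cost to bring the two molecules into this shape? For the energies, unless something else is named, an energy here is an electronic energy at ωB97M-V/def2-TZVP on geometries from B3LYP-D3(BJ)/def2-SVP in the gas phase, and a barrier is counted from the separated molecules. Splitting the climb into its parts, the 41.6 kcal/mol of electronic energy to distort partner A, the 37.1 kcal/mol of electronic energy to distort partner B and the electronic interaction energy of -54.0 kcal/mol between them add up to the barrier of 24.7 kcal/mol in electronic energy above the separated molecules at B3LYP-D3(BJ)/def2-SVP in the gas phase.

What remains is the height itself on the same geometries. One functional yields a 35.3 kcal/mol barrier in electronic energy above the separated molecules at M06-2X/def2-TZVP//B3LYP-D3(BJ)/def2-SVP in the gas phase. The other yields a 35.1 kcal/mol barrier in electronic energy above the separated molecules at ωB97M-V/def2-TZVP//B3LYP-D3(BJ)/def2-SVP in the gas phase. For that quantity, the blind forecast of 37.0 kcal/mol for the barrier in electronic energy above the separated molecules at ωB97M-V/def2-TZVP//B3LYP-D3(BJ)/def2-SVP in the gas phase came out 1.9 kcal/mol too high, which counts as a hit.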